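`C/[CH:3]=[CH:1]/[CH2:2][CH2:5]/[CH:7]=[CH:8]/C=O`

The ring in which the bonds change has six atoms, C3, C1, C2, C5, C7 and C8, and at the transition state it has a chair shape. In the starting material those atoms are a stretch of open chain: `C/[CH:3]=[CH:1]/[CH2:2][CH2:5]/[CH:7]=[CH:8]/C=O`. Reading the drawing from left to right, this is an unbranched chain of eight carbons, with a methyl group at one end and an aldehyde group at the other. It holds two carbon-carbon double bonds, one between C3 and C1 and one between C7 and C8, and both are drawn trans. Between them lie two methylene carbons, C2 and C5, joined to each other by a single bond. The methyl group sits on C3 and the aldehyde group sits on C8, so each substituent stands on an outer atom of the six-atom stretch. C3 and C8 each also carry one hydrogen.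

In this step, C3-C8 forms, C2-C5 breaks, C1-C2 rises to a double bond, C5-C7 rises to a double bond, C3-C1 drops to a single bond and C7-C8 drops to a single bond. No atom is gained or lost, and the product is an isomer of the starting material: `C[C@H:3]([CH:1]=[CH2:2])[C@H:8](C=O)[CH:7]=[CH2:5]`. The two outer atoms of the stretch are now neighbours, and the two former methylene carbons are now the ends of two vinyl groups. C3 carries the methyl group, a hydrogen and the vinyl group made of C1 and C2. C8 carries the aldehyde group, a hydrogen and the vinyl group made of C7 and C5. Each substituent has stayed on its own carbon, and the aldehyde group now stands on a saturated carbon. The starting material has no stereocentre, whereas C3 and C8 are both stereocentres in the product, and the drawing gives each a defined configuration.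

For this reaction's class there is a card, counted over 36 reactions that we computed ourselves; as drawn, each is a Cope rearrangement, and each has a path that joins its two ends; all of them are computed here along the path that passes through a chair-shaped saddle point, and start from a 1,6-disubstituted 1,5-diene; the same holds of this reaction, which is not one of them. A barrier counts from the minimum at the reactant end of the path; all energies are electronic, at ωB97M-V/def2-TZVP//B3LYP-D3(BJ)/def2-SVP in the gas phase. From 38.3 kcal/mol to 41.6 kcal/mol run the middle eight tenths of the card's barriers; their median, 39.5 kcal/mol, is what the card estimates for this reaction. As an estimate for a member left out, the median of the others has a mean absolute error of 1.0 kcal/mol; for 86% of the members it lies within two kcal/mol. For this reaction the calculation gives a barrier of 39.3 kcal/mol. This barrier lies inside the span in which eight of ten of the card's barriers lie. The estimate is 0.2 kcal/mol too high; this miss is smaller than the card's mean error, 1.0 kcal/mol. At the saddle point, for C3-C8 the card's middle eight tenths run from 2.11 Å to 2.17 Å; the median of all, 2.15 Å, is the estimate; the calculated length, 2.20 Å, lies 0.05 Å from it; for C2-C5 the card's middle eight tenths run from 2.16 Å to 2.28 Å; the median of all, 2.23 Å, is the estimate; the calculated length, 2.32 Å, lies 0.09 Å from it. As judged by how far its bonds have changed, the saddle point is central.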